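`C1N(Cc2c[c:9]c(cc2C(F)(F)F)N(C[CH:6]=[CH2:4])C(N2C[C@@H](C#Cc3n4ncccc4nc3)CC2)=O)CCN(C)C1`

C4-C9 and C4-C6 are the bonds I have to look at in this step: `C1N(Cc2c[c:9]c(cc2C(F)(F)F)N(C[CH:6]=[CH2:4])C(N2C[C@@H](C#Cc3n4ncccc4nc3)CC2)=O)CCN(C)C1>>C1[CH:6][CH2:4][c:9]2cc(CN3CCN(C)CC3)c(cc2N1C(N1C[C@H](CC1)C#Cc1cnc2cccnn21)=O)C(F)(F)F`. C4-C9 forms. That is the one new bond. Nothing breaks as drawn. C4-C6 falls to a single bond. In kind, the step is an attack of an aryl radical on an allyl group that makes a six-membered ring.

Now the neighbours. C9 is the ring carbon with the open valence. One ring neighbour of C9 carries a hydrogen. The other carries the nitrogen. That nitrogen holds the allyl group and the carbonyl of a urea. C6 is the inner carbon of the allyl group, and C4 is its terminal carbon. The trifluoromethyl group stands para to C9. The new ring holds C9, its neighbour, the nitrogen, the methylene on that nitrogen, C6 and C4. In the product, C6 carries the unpaired electron.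

I put my questions down. How far apart are C4 and C9 at the transition state? How much has C4-C6 changed there? How large is the barrier? Where does the step end?

I take the pictures one at a time. The reactant has C4-C6 of length 1.32 Å at the start of the path. The transition state shows C4-C9 at 2.33 Å at the transition state and C4-C6 measuring 1.34 Å at the transition state. The product has C4-C9 at 1.51 Å at the product end of the path and C4-C6 measuring 1.49 Å at the product end of the path.

Now I turn to the energies. For these, the measure is gas-phase electronic energy, from the starting minimum. Both energies and geometries were taken from a neural network potential, OrbMol v2. For this step the calculation shows a barrier that comes to 5.3 kcal/mol. The step comes out with a -39.1 kcal/mol reaction energy between the minima at either end. The barrier comes from one initial conformer. The potential approximates ωB97M-V/def2-TZVPD.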